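Look at the six-membered rings of `CC(C)[C:9]1=[CH:7][CH2:6][N:5]=[N:4][C@@H:8]1C` and `CCC(=O)[C:9]1=[CH:7][CH2:6][N:5]=[N:4][C@@H:8]1C` as you would draw them on the board. On C8 sits a methyl group, and C8 is bonded to N4. C6 is a methylene carbon bonded to N5. Which bonds must change? C8-N4 and C6-N5 break, N4-N5 rises to a triple bond as the two nitrogens leave as dinitrogen, C6-C7 and C9-C8 rise to double bonds, and C7-C9 drops to a single bond. What differs between the two molecules? One group, the one on C9: isopropyl in one member, propanoyl in the other. Where does it sit? C9 keeps both its ring neighbours, and it stands right beside C8, the carbon that gives up N4.

What would you expect from the structures alone? The forecaster expected the isopropyl group to be an inert spectator. It reasoned that the propanoyl carbonyl would be conjugated with the C7-C9 double bond from the start. The forecaster expected the pi system to spread over C6, C7, C8 and C9 at the transition state. It reasoned that the carbonyl would accept electron density from that larger system more effectively. The forecaster concluded that the propanoyl member would have the lower barrier. It judged the effect of the group to be indirect and guessed a definite gap.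

Now for the energies: the level is ωB97M-V/def2-TZVP//B3LYP-D3(BJ)/def2-SVP in the gas phase and the energies are given in electronic energy, unless something else is named; a barrier is counted from the reactant at its lowest located minimum. The blind forecast that the propanoyl member would have the lower barrier does not hold: the barrier in electronic energy above the reactant at its lowest located minimum at ωB97M-V/def2-TZVP//B3LYP-D3(BJ)/def2-SVP in the gas phase for the isopropyl member, 12.5 kcal/mol, is lower than that for the propanoyl member, 14.4 kcal/mol. On the size of the gap, the blind forecast of 1.5 kcal/mol for the gap by which the propanoyl member would lie below the other, both barriers taken in electronic energy above the reactant at its lowest located minimum at ωB97M-V/def2-TZVP//B3LYP-D3(BJ)/def2-SVP in the gas phase, came out 3.4 kcal/mol too large. Side by side, the barrier in electronic energy above the reactant at its lowest located minimum at ωB97M-V/def2-TZVP//B3LYP-D3(BJ)/def2-SVP in the gas phase of the propanoyl member lies 1.9 kcal/mol above that of the isopropyl member.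

What do the two transition states look like? Bond orders are Wiberg bond orders in the IAO basis and charges are IAO charges, at B3LYP-D3(BJ)/def2-SVP. Take C8-N4, the breaking bond at C8, and set it beside C6-N5. C8-N4 and C6-N5 are about equally far along at the transition state of the isopropyl member. Where do the two saddle points stand on the path? The transition state is early in both members. The two members are about the same in the mean share of their change in bond order that the two breaking bonds have made, the charge on C6, the charge on N5 and the synchronicity, all at the transition state.

That leaves the two ends of C8-N4. At C8, the charge on C8 at the transition state of the isopropyl member, -0.06 e, is more negative than that at the transition state of the propanoyl member, -0.03 e. At N4, the charge on N4 at the transition state of the propanoyl member, -0.06 e, is more positive than that at the transition state of the isopropyl member, -0.09 e.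

Where does the step end? Both members give dinitrogen and a diene, and the reaction energy in electronic energy between the separate, relaxed molecules of the two sides at ωB97M-V/def2-TZVP//B3LYP-D3(BJ)/def2-SVP in the gas phase for the isopropyl member, -32.2 kcal/mol, and that for the propanoyl member, -32.3 kcal/mol, are about the same.

And at the level of the geometries? The barrier in electronic energy above the reactant at its lowest located minimum at B3LYP-D3(BJ)/def2-SVP in the gas phase for the isopropyl member, 9.5 kcal/mol, is lower than that for the propanoyl member, 11.6 kcal/mol.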